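`CCC[CH2:5][S:7][S@:9](C(C)C)=[O:1]`

Start with the drawing, the way I read any substrate. C5 is the carbon at the end of a butyl chain. It carries the hydrogen H5 and is bonded to S7. S7 is bonded to S9, and S9 carries an isopropyl group and the oxygen O1. The reaction as drawn is `CCC[CH2:5][S:7][S@:9](C(C)C)=[O:1]>>CCC[CH:5]=[S:7].CC(C)[S:9][OH:1]`.

The step drawn here, read from left to right, is a syn elimination of a thiosulfinate over five centres, giving a thiocarbonyl compound and a sulfenic acid.

Reading across the arrow, H5-O1 forms, H5-C5 breaks and S7-S9 breaks. C5-S7 rises to a double bond, and S9-O1 drops to a single bond. At the saddle point, the reacting atoms form a ring of five atoms.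

The saddle point and the minima on both sides were optimised at B3LYP-D3(BJ)/def2-SVP, and every other level here is a single point on those geometries. A chemist planning around a barrier needs to see it level by level. How high is it at the geometry's own level? What do the single points give? And what is the energy gap between the two sides of the arrow?

For the energies below, the level is B3LYP-D3(BJ)/def2-SVP in the gas phase, the energies are given in electronic energy and a barrier is counted from the reactant at its lowest located minimum, unless something else is named. The starting figure for this step is a 17.9 kcal/mol barrier in electronic energy above the reactant at its lowest located minimum at B3LYP-D3(BJ)/def2-SVP in the gas phase. The first single point gives a 21.8 kcal/mol barrier in electronic energy above the reactant at its lowest located minimum at M06-2X/6-31G(d)//B3LYP-D3(BJ)/def2-SVP in the gas phase. The second gives a 25.8 kcal/mol barrier in electronic energy above the reactant at its lowest located minimum at M06-2X/def2-TZVP//B3LYP-D3(BJ)/def2-SVP in the gas phase. The third gives a 27.4 kcal/mol barrier in electronic energy above the reactant at its lowest located minimum at ωB97M-V/def2-TZVP//B3LYP-D3(BJ)/def2-SVP in the gas phase.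

Now for the two sides of the arrow, with the thiocarbonyl compound and the sulfenic acid as separate molecules. The starting figure here is a reaction energy that comes to 17.8 kcal/mol in electronic energy between the separate, relaxed molecules of the two sides at B3LYP-D3(BJ)/def2-SVP in the gas phase. The first single point gives a reaction energy that comes to 14.6 kcal/mol in electronic energy between the separate, relaxed molecules of the two sides at M06-2X/6-31G(d)//B3LYP-D3(BJ)/def2-SVP in the gas phase. The second gives a reaction energy that comes to 19.6 kcal/mol in electronic energy between the separate, relaxed molecules of the two sides at M06-2X/def2-TZVP//B3LYP-D3(BJ)/def2-SVP in the gas phase. The third gives a reaction energy that comes to 20.8 kcal/mol in electronic energy between the separate, relaxed molecules of the two sides at ωB97M-V/def2-TZVP//B3LYP-D3(BJ)/def2-SVP in the gas phase.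

Back to the barrier, with each single point set against the starting figure. For the first, going from B3LYP-D3(BJ)/def2-SVP to M06-2X/6-31G(d)//B3LYP-D3(BJ)/def2-SVP, in electronic energy in the gas phase, raises the barrier, counted from the reactant at its lowest located minimum, by 3.9 kcal/mol. For the second, going from B3LYP-D3(BJ)/def2-SVP to M06-2X/def2-TZVP//B3LYP-D3(BJ)/def2-SVP, in electronic energy in the gas phase, raises the barrier, counted from the reactant at its lowest located minimum, by 7.9 kcal/mol. For the third, going from B3LYP-D3(BJ)/def2-SVP to ωB97M-V/def2-TZVP//B3LYP-D3(BJ)/def2-SVP, in electronic energy in the gas phase, raises the barrier, counted from the reactant at its lowest located minimum, by 9.5 kcal/mol.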